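Start with what sits where in `CNC(=O)[c:4]1[c:5]([O:9][CH2:11][CH:2]=[CH2:6])cc[cH:7][cH:1]1>>CNC(=O)[C@:4]1([CH2:6][CH:2]=[CH2:11])[C:5](=[O:9])C=C[CH:7]=[CH:1]1`: ring carbon C5 carries the ether oxygen O9, and the neighbouring ring carbon C4 carries the methyl amide group. On O9 hangs the allyl chain: C11 is the methylene end tied to O9, C2 the middle carbon, C6 the terminal alkene carbon. C4 has no hydrogen, so the incoming carbon lands on a ring atom that already holds the amide. Reading across the arrow, C4-C6 forms and O9-C11 breaks, C5-O9 rises to a double bond, C11-C2 rises to a double bond and C2-C6 drops to a single bond. On the right, C4 is bonded to four carbons: C1, C5, the amide carbon and C6. At the transition state O9, C11, C2, C6, C4 and C5 form a ring of six atoms, a chair.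

The step drawn here, read from left to right, is a Claisen-type [3,3]-sigmatropic rearrangement of an allyl vinyl or allyl aryl ether, sulfide or amine.

The forecaster reasoned that C6 had to reach a ring carbon already bearing a substituent. It reasoned that the amide would give up its conjugation with the ring as C4 pyramidalized, and both effects should push the barrier above that of a plain aryl allyl ether. The forecaster judged that the new carbonyl at C5 would fail to repay the loss of the aromatic ring, so the product should lie above the reactant.

Conventions for what comes: here the level is ωB97M-V/def2-TZVP//B3LYP-D3(BJ)/def2-SVP in the gas phase, energies are told in electronic energy and a barrier is measured from the reactant at its lowest located minimum, save where something else is named.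

How high is the saddle point? The calculation gives a barrier of 34.4 kcal/mol at ωB97M-V/def2-TZVP//B3LYP-D3(BJ)/def2-SVP in the gas phase, in electronic energy, above the reactant at its lowest located minimum. The blind forecast of 32.0 kcal/mol for the barrier in electronic energy above the reactant at its lowest located minimum at ωB97M-V/def2-TZVP//B3LYP-D3(BJ)/def2-SVP in the gas phase was 2.4 kcal/mol too low.

Zero-point energy comes next: the saddle point has a barrier of 33.1 kcal/mol at ωB97M-V/def2-TZVP//B3LYP-D3(BJ)/def2-SVP in the gas phase, in electronic energy with zero-point energy, above the reactant at its lowest located minimum. Enthalpy then gives a barrier of 32.6 kcal/mol at ωB97M-V/def2-TZVP//B3LYP-D3(BJ)/def2-SVP in the gas phase, in enthalpy, above the reactant at its lowest located minimum. For free energy with all modes harmonic, the saddle point stands at a barrier of 34.8 kcal/mol at ωB97M-V/def2-TZVP//B3LYP-D3(BJ)/def2-SVP in the gas phase, in free energy (harmonic, 1 atm), above the reactant at its lowest located minimum. Treating the low modes after Grimme brings a barrier of 34.0 kcal/mol at ωB97M-V/def2-TZVP//B3LYP-D3(BJ)/def2-SVP in the gas phase, in free energy (low modes after Grimme, 1 atm), above the reactant at its lowest located minimum.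

The standard state of a free energy is the reference concentration of dissolved species, or the reference pressure of a gas, at which that free energy is quoted. Referred to the molar standard state, the harmonic treatment has a barrier of 34.8 kcal/mol at ωB97M-V/def2-TZVP//B3LYP-D3(BJ)/def2-SVP in the gas phase, in free energy (harmonic, 1 M), above the reactant at its lowest located minimum. The Grimme treatment on that standard state has a barrier of 34.0 kcal/mol at ωB97M-V/def2-TZVP//B3LYP-D3(BJ)/def2-SVP in the gas phase, in free energy (low modes after Grimme, 1 M), above the reactant at its lowest located minimum.

Now where the step leads. The path ends on a reaction energy of 8.8 kcal/mol at ωB97M-V/def2-TZVP//B3LYP-D3(BJ)/def2-SVP in the gas phase, in electronic energy, between the minima at the two ends of the path. The geometry calculation has a reaction energy of 10.2 kcal/mol at B3LYP-D3(BJ)/def2-SVP in the gas phase, in electronic energy, between the minima at the two ends of the path. The product stands at a reaction energy of 8.7 kcal/mol at ωB97M-V/def2-TZVP//B3LYP-D3(BJ)/def2-SVP in the gas phase, in electronic energy, between the reactant and the product, each at its lowest located minimum. The blind forecast of 8.0 kcal/mol for the reaction energy in electronic energy between the reactant and the product, each at its lowest located minimum at ωB97M-V/def2-TZVP//B3LYP-D3(BJ)/def2-SVP in the gas phase was 0.7 kcal/mol too low, which counts as a hit.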